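The reactant `O=[c:3]1[o:7][c:1](-c2ccc(Cc3ccccc3)s2)[n:4][s:8]1` is built around a five-membered ring of carbon, oxygen, carbon, nitrogen and sulfur. C3 carries a carbonyl oxygen outside the ring and stands between O7 and S8. C1 stands between O7 and N4 and carries the sole substituent of the ring, a thiophene joined through a carbon next to the thiophene sulfur. The other carbon next to that sulfur bears a benzyl group, in which a methylene group links the thiophene to a phenyl ring. N4 and S8 are bonded to each other and carry no substituent. Drawn with localised bonds, the ring has a double bond between C1 and N4 and single bonds everywhere else. The step as drawn is `O=[c:3]1[o:7][c:1](-c2ccc(Cc3ccccc3)s2)[n:4][s:8]1>>O=[C:3]=[O:7].c1ccc(Cc2ccc([C:1]#[N+:4][S-:8])s2)cc1`. Reading across the arrow, O7 stays on C3, and these two atoms leave with the carbonyl oxygen as `O=[C:3]=[O:7]`, which is carbon dioxide. C1, N4 and S8 stay joined as a chain in `[S-:8][N+:4]#[C:1]c1ccc(Cc2ccccc2)s1`, a nitrile sulfide with the thiophene still on C1. In that chain, N4 bears a formal positive charge and S8 a formal negative charge. Two ring bonds must break to release the two fragments: C1-O7 and S8-C3. C3-O7 rises to a double bond, and C1-N4 rises to a triple bond. The nitrogen-sulfur bond stays in place, and no new bond forms between atoms that were apart in the ring. The thiophene, the methylene group and the phenyl ring stand outside the bonds that change. One saddle point connects the ring at one end of the path with the two fragments at the other.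

No structure was relaxed in a solvent: each number there rests on single points at the gas-phase geometries and is set against the gas phase; energies are electronic, at B3LYP-D3(BJ)/def2-SVP, the barrier counted from the minimum at the reactant end of the path; 0.5 kcal/mol or less counts as about the same. The calculation puts this ring fragmentation at a barrier of 33.5 kcal/mol in the gas phase. Acetonitrile lowers the barrier by 1.0 kcal/mol in the conductor-like model and lowers it by 1.0 kcal/mol in SMD. Toluene lowers the barrier by 0.5 kcal/mol in the conductor-like model and lowers it by 0.7 kcal/mol in SMD: the first counts as about the same as in the gas phase. Acetonitrile and toluene leave the barrier about where the other does, 0.5 kcal/mol apart, both in the conductor-like model. By charge is meant the IAO charge. The labelled atoms are the ring atoms of the reactant as drawn, C1, C3, N4, O7 and S8: C1-O7 and S8-C3 break, C1-N4 rises to a triple bond and C3-O7 rises to a double bond. The labelled atoms bear 0.21 e less charge, whatever its sign, at the transition state than at the reactant end of the path. In every 100 steps computed alike whose labelled atoms bear over 0.10 e less charge, signs aside, at the transition state, acetonitrile in the conductor-like model lowers the barrier in 31, raises it in 34 and leaves it about the same in 35: this step belongs to the 31 with the lower barrier; in SMD acetonitrile lowers this step's barrier. B3LYP-D3(BJ)/def2-SVP puts this step's gas-phase barrier too low: on the same geometries ωB97M-V/def2-TZVP gives 41.4 kcal/mol.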